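In the step `c1(-[c:4]2[n:5][n:11][c:6]([n:9][n:8]2)C)ccc(C(=O)NC[C@@H]2NC[C@@H]([C@@H](O)[C@H]2O)O)cc1.O(C)[CH:10]=[CH2:1]>>O[C@H]1[C@H]([C@H](CNC(c2ccc([C@@:4]34[N:8]=[N:9][C@@:6](C)([N:11]=[N:5]3)[C@H:10]([CH2:1]4)OC)cc2)=O)NC[C@@H]1O)O`, which of the two new carbon-carbon bonds is the shorter at the transition state?

In kind, the step is a cycloaddition of an alkene to a tetrazine, as far as the bicycle that still holds nitrogen.

The substrate has a six-membered ring of four nitrogens and two carbons. C4 carries a benzene ring with an amide side chain, and C6 carries a methyl group. In the methyl vinyl ether, C10 bears the methoxy group and C1 is the methylene end. Two carbon-carbon bonds form, C4-C1 and C6-C10, and no bond breaks. C1-C10 turns into a single bond. N5-C4, C4-N8, C6-N11 and C6-N9 each drop to a single bond, and N11-N5 and N8-N9 each rise to a double bond. In the product, C4 and C6 each carry four single bonds.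

Are the two new bonds equal in length at the saddle point? C6-C10 at the saddle, 2.20 Å, is longer than C4-C1, 2.00 Å. Beside these stand C4-C1 at 1.55 Å at the path's product end and C6-C10 at 1.56 Å at the product end of the path.

What do the bonds themselves show? For this question, GFN2-xTB yielded charges and Wiberg bond orders. The two forming bonds show a bond order of 0.41 for C4-C1 in the transition structure and a bond order of 0.26 for C6-C10. The alkene bond of the methyl vinyl ether shows a bond order of 1.43 for C1-C10. Around C4, the ring bonds show a bond order of 1.19 for N5-C4 and a bond order of 1.17 for C4-N8. Around C6, the ring bonds show a bond order of 1.24 for C6-N11 and a bond order of 1.24 for C6-N9. The two nitrogen-nitrogen bonds show a bond order of 1.54 for N11-N5 and a bond order of 1.56 for N8-N9.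

Which partner gives up electrons? The methyl vinyl ether has given up electron density at the transition state, and the substrate has taken up electron density at the transition state.

How high is the barrier, and where does the step end?

Energies and coordinates rest on OrbMol v2 (a neural network potential). The potential aims to copy ωB97M-V/def2-TZVPD. A small network taught on like steps at the potential's target DFT level corrected geometries and energies alike.

Throughout, barriers start from the complex of both partners, in gas-phase electronic energy. This step carries a 22.4 kcal/mol barrier. The computation shows a reaction energy that comes to -9.9 kcal/mol between the path's two minima. The barrier starts from one conformer and arrangement of the partners, and a lower one is not ruled out.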